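Exam question: for the step `F[C:5](F)(F)[S@+:6]([CH2-:1])[CH2:7][CH3:2]>>F[C:5](F)(F)[S:6][CH3:1].[CH2:7]=[CH2:2]`, how high is the barrier, and how far does that number differ from one level of theory to another?

H2-C1 has to form, and H2-C2 and C7-S6 have to break. C1 is the methylene end with the formal negative charge, and it is bonded to S6, which has the formal positive charge. S6 also holds the trifluoromethyl group through C5 and the ethyl group through C7. H2 stands on C2, the terminal carbon of that ethyl group. C2-C7 rises to a double bond. The products are `[CH3:1][S:6][C:5](F)(F)F`, in which C1 is the carbon of a methyl group on sulfur, and `C=C`.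

As drawn, from left to right, this step is an alpha',beta elimination of a free sulfonium ylide over five centres, the ylide carbon taking the beta hydrogen, giving an alkene and a sulfide.

At the saddle point, five of the named atoms form a ring: C1, S6, C7, C2 and H2, with C5 outside it. The saddle point and the minima on both sides were optimised at B3LYP-D3(BJ)/def2-SVP in gas phase, and every other level here is a single point on those geometries. What barrier does the geometry's own level give? What do the other levels give, and what is the reaction energy at each of them?

The level is B3LYP-D3(BJ)/def2-SVP in the gas phase and the energies are given in electronic energy, unless something else is named; a barrier is counted from the reactant at its lowest located minimum. For the saddle point as optimised, the calculation gives a barrier of 13.3 kcal/mol in electronic energy above the reactant at its lowest located minimum at B3LYP-D3(BJ)/def2-SVP in the gas phase. Taking the levels one functional after another, the single points open with a barrier of 14.5 kcal/mol in electronic energy above the reactant at its lowest located minimum at B3LYP-D3(BJ)/6-31G(d)//B3LYP-D3(BJ)/def2-SVP in the gas phase. With the same functional, the next basis set yields a barrier of 18.2 kcal/mol in electronic energy above the reactant at its lowest located minimum at B3LYP-D3(BJ)/def2-TZVP//B3LYP-D3(BJ)/def2-SVP in the gas phase. Three other levels remain. The first of them returns a barrier of 17.0 kcal/mol in electronic energy above the reactant at its lowest located minimum at ωB97X-D/def2-SVP//B3LYP-D3(BJ)/def2-SVP in the gas phase. Next comes a barrier of 18.3 kcal/mol in electronic energy above the reactant at its lowest located minimum at M06-2X/6-311+G(d,p)//B3LYP-D3(BJ)/def2-SVP in the gas phase. The series closes with a barrier of 21.9 kcal/mol in electronic energy above the reactant at its lowest located minimum at ωB97M-V/def2-TZVP//B3LYP-D3(BJ)/def2-SVP in the gas phase.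

Now the reaction energies, in the same order of levels. The step has a -29.5 kcal/mol reaction energy in electronic energy between the separate, relaxed molecules of the two sides at B3LYP-D3(BJ)/def2-SVP in the gas phase. The single points open with a -30.4 kcal/mol reaction energy in electronic energy between the separate, relaxed molecules of the two sides at B3LYP-D3(BJ)/6-31G(d)//B3LYP-D3(BJ)/def2-SVP in the gas phase. Next stands a -26.7 kcal/mol reaction energy in electronic energy between the separate, relaxed molecules of the two sides at B3LYP-D3(BJ)/def2-TZVP//B3LYP-D3(BJ)/def2-SVP in the gas phase. The three other levels give a -30.7 kcal/mol reaction energy in electronic energy between the separate, relaxed molecules of the two sides at ωB97X-D/def2-SVP//B3LYP-D3(BJ)/def2-SVP in the gas phase, then a -31.7 kcal/mol reaction energy in electronic energy between the separate, relaxed molecules of the two sides at M06-2X/6-311+G(d,p)//B3LYP-D3(BJ)/def2-SVP in the gas phase. The series closes with a -27.7 kcal/mol reaction energy in electronic energy between the separate, relaxed molecules of the two sides at ωB97M-V/def2-TZVP//B3LYP-D3(BJ)/def2-SVP in the gas phase.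

What remains is each shift of the barrier against the geometry's own level, in the same order. First, going from B3LYP-D3(BJ)/def2-SVP to B3LYP-D3(BJ)/6-31G(d)//B3LYP-D3(BJ)/def2-SVP, in electronic energy in the gas phase, raises the barrier, counted from the reactant at its lowest located minimum, by 1.2 kcal/mol. Next, going from B3LYP-D3(BJ)/def2-SVP to B3LYP-D3(BJ)/def2-TZVP//B3LYP-D3(BJ)/def2-SVP, in electronic energy in the gas phase, raises the barrier, counted from the reactant at its lowest located minimum, by 4.9 kcal/mol. Among the three other levels, going from B3LYP-D3(BJ)/def2-SVP to ωB97X-D/def2-SVP//B3LYP-D3(BJ)/def2-SVP, in electronic energy in the gas phase, raises the barrier, counted from the reactant at its lowest located minimum, by 3.7 kcal/mol. Then, going from B3LYP-D3(BJ)/def2-SVP to M06-2X/6-311+G(d,p)//B3LYP-D3(BJ)/def2-SVP, in electronic energy in the gas phase, raises the barrier, counted from the reactant at its lowest located minimum, by 5.0 kcal/mol. And finally, going from B3LYP-D3(BJ)/def2-SVP to ωB97M-V/def2-TZVP//B3LYP-D3(BJ)/def2-SVP, in electronic energy in the gas phase, raises the barrier, counted from the reactant at its lowest located minimum, by 8.6 kcal/mol.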